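`C[C:9]1=[N+:8]([O-:7])CCC1.CO/[CH:6]=[CH:1]/C`

The forecaster thought at once of C9. I start there too, and I write the step down as drawn: `C[C:9]1=[N+:8]([O-:7])CCC1.CO/[CH:6]=[CH:1]/C>>CO[C@@H:6]1[C@:9]2(C)CCC[N:8]2[O:7][C@H:1]1C`.

As drawn, from left to right, this step is a 1,3-dipolar cycloaddition of a nitrone to an alkene.

Partner A is `C[C:9]1=[N+:8]([O-:7])CCC1`, which bears O7, N8 and C9, and partner B is `C/[CH:1]=[CH:6]/OC`, which bears C1 and C6.

I read the drawing before anything else. C9 carries a methyl group. C9 and N8 sit in a five-membered ring with three methylene carbons. N8 carries O7. On the other molecule, C6 carries the methoxy group and C1 carries a methyl group. Two bonds form: C9-C6 and O7-C1. C9-N8 drops to a single bond. C6-C1 drops to a single bond. That is all the drawing gives me, and I commit to it.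

Now the reasoning of somebody who had only these structures. The forecaster judged the alkene of partner B to be electron-rich. It reasoned that C9 should be the stronger electrophilic end of partner A. The forecaster thought that such a carbon would ordinarily pair with the alkene carbon that lacks the methoxy group. It judged the pairing of C9 with C6 to be electronically less favourable. It also noted that C9 would become quaternary, with the methoxy group on its new neighbour. The forecaster reasoned that this should keep C9-C6 longer than O7-C1 at the transition state. The oxygen end was mistakenly thought to be free of that mismatch, though it pairs the nucleophilic O7 with C1, the nucleophilic carbon of the alkene. The mismatch and the new quaternary centre should also push the barrier above that of a simple nitrone and alkene. The forecaster concluded that both forming bonds would stand short of their final lengths, and that this would make the transition state central.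

I have three questions to settle: how long the bonds are, how far they have come, and how high the climb is. I turn to the calculation and take them in that sequence.

The path runs in one stage. O7, N8, C9, C6 and C1 make up the reacting ring of five atoms, and the transition state is exo. Endo and exo go by the alkene's methyl group here, and not by its ether group. The saddle point carries a single imaginary frequency of 433i cm-1. C9-C6 makes up 57% of the stretching of the two forming bonds in the imaginary mode, and O7-C1 makes up 43% of the stretching of the two forming bonds in the imaginary mode.

I take the carbon-carbon contact now. The optimised structure has a C9-C6 distance of 2.15 Å at the transition state. The forecast of 2.30 Å for C9-C6 is 0.15 Å longer than the calculated value and counts as a hit.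

Next comes the oxygen end. Here the structure shows an O7-C1 distance of 2.05 Å. For that bond, the forecast of 2.10 Å for O7-C1 is 0.05 Å longer than the calculated value and counts as a hit.

I want the finished bonds for scale. They appear as a C9-C6 distance of 1.56 Å at the product end of the path and an O7-C1 distance of 1.44 Å.

Lengths alone leave me short of the second question, so I go to bond orders. By bond order is meant the Wiberg bond order in the IAO basis, by charge the IAO charge, at B3LYP-D3(BJ)/def2-SVP. The bond order of C9-C6 at the transition state, 0.41, and that of O7-C1, 0.38, are about the same. The old framework shows a bond order of 1.27 for C9-N8 at the transition state, a bond order of 1.44 for C6-C1 and a bond order of 1.21 for N8-O7. How far have the forming bonds come? C9-C6 stands at 43% of its change in bond order, and O7-C1 stands at 40% of its change in bond order. The two forming bonds have made 41% of their change in bond order on average, with a synchronicity of 0.96 at the transition state. The blind forecast that the transition state would be central holds: this is a central transition state.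

That leaves the energy, and I fix the convention before I use it. The setting, unless another is named: electronic energy, ωB97X-D/def2-TZVP//B3LYP-D3(BJ)/def2-SVP, the gas phase, with a barrier measured from the complex of the two partners. What does it cost to bend the two partners into this shape? The electronic distortion energy of partner B at B3LYP-D3(BJ)/def2-SVP in the gas phase, 17.2 kcal/mol, is smaller than that of partner A, 19.8 kcal/mol. Once bent, they meet with an electronic interaction energy of -24.8 kcal/mol between the two distorted partners at the transition state at B3LYP-D3(BJ)/def2-SVP in the gas phase. The step as a whole carries a reaction energy of -17.5 kcal/mol at ωB97X-D/def2-TZVP//B3LYP-D3(BJ)/def2-SVP in the gas phase, in electronic energy, between the minima at the two ends of the path.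

Now the height itself. The calculation has a barrier of 12.3 kcal/mol at B3LYP-D3(BJ)/def2-SVP in the gas phase, in electronic energy, above the separated molecules. My final number is the climb out of the complex, and I arrive at a barrier of 25.5 kcal/mol at ωB97X-D/def2-TZVP//B3LYP-D3(BJ)/def2-SVP in the gas phase, in electronic energy, above the complex of the two partners. The blind forecast of 19.0 kcal/mol for the barrier in electronic energy above the complex of the two partners at ωB97X-D/def2-TZVP//B3LYP-D3(BJ)/def2-SVP in the gas phase lies 6.5 kcal/mol under the calculated value.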